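`C[CH:1]=[C:6]=O.Fc1ccc([CH:8]=[O:7])cc1>>C[C@@H:1]1[C:6](=O)[O:7][C@@H:8]1c1ccc(F)cc1`

`O=[C:6]=[CH:1]Br.Fc1ccc([CH:8]=[O:7])cc1>>O=[C:6]1[C@@H:1](Br)[C@@H:8](c2ccc(F)cc2)[O:7]1`

The two reactions drawn here belong to one class: read from left to right, each is a [2+2] cycloaddition of a ketene with a carbonyl compound to a beta-lactone.

The two structures differ at one position: C1 carries a methyl group in the methyl member and a bromine atom in the bromo member. Each ketene is a short chain in which C1, bearing that group and one hydrogen, is doubly bonded to C6, and C6 is doubly bonded to an oxygen atom that stays a carbonyl oxygen throughout. The partner is the same molecule in both reactions: para-fluorobenzaldehyde, whose formyl carbon C8 bears one hydrogen and the fluorophenyl ring and is doubly bonded to O7. In both members, C1-C8 forms and C6-O7 forms. C1-C6 drops to a single bond, and C8-O7 drops to a single bond. The varied group therefore stands directly on an atom of a new bond, and the fluorine stands on the ring, further off from the reacting atoms. Each product holds a four-membered ring. That ring runs from C1 through C6 and O7 to C8 and closes on C1, with the carbonyl oxygen on C6, the fluorophenyl ring on C8, and the varied group still on C1.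

Electronic energy and the gas phase hold for every barrier here; the zero of both barriers is the separated molecules; two barriers that lie 1.0 kcal/mol or less apart count as too close to call; one set of geometries, from B3LYP-D3(BJ)/def2-SVP, serves both levels.

At B3LYP/def2-SVP one finds a barrier of 24.3 kcal/mol for the methyl member and of 19.9 kcal/mol for the bromo member, a gap of 4.4 kcal/mol with the bromo member as the lower.

For the methyl member the barrier at B3LYP-D3(BJ)/def2-SVP is 18.5 kcal/mol, for the bromo member it is 13.9 kcal/mol; between the two lies a gap of 4.6 kcal/mol, the bromo member being the lower.

With the change of level the methyl member's barrier moves by -5.8 kcal/mol and the bromo member's by -6.0 kcal/mol; the gap between the two, counted as the bromo member's barrier less the methyl member's, changes from -4.4 kcal/mol to -4.6 kcal/mol, by 0.2 kcal/mol.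

Among 461 counted pairs that 357 reactions of the class form, 5.6 kcal/mol is the median size of a barrier's move and 0.7 kcal/mol that of a gap's; eight of ten gaps move by 1.4 kcal/mol or less; 356 of the pairs have a gap that is called at B3LYP/def2-SVP: at B3LYP-D3(BJ)/def2-SVP the order is kept in 318 of these, turned round in 1 and too close to call in 37; this pair is one of those counted.

Should a further pair of this class come up, what the gap is at B3LYP/def2-SVP serves as the estimate at B3LYP-D3(BJ)/def2-SVP, and 1.4 kcal/mol is what eight of ten keep within; a single barrier is another matter: its median move, 5.6 kcal/mol, is at least twice the gap's, 0.7 kcal/mol; none of these numbers says how accurate either level is.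

This pair's gap moves by 0.2 kcal/mol, within the 1.4 kcal/mol that eight of ten keep; the bromo member has the lower barrier at B3LYP/def2-SVP and at B3LYP-D3(BJ)/def2-SVP alike: the order holds.

How often such an estimate holds was counted on some computed cases of the class; for further cases it may hold less often.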